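Bonds to make and break, by atom label, in `C1CC1[N+:6](=[CH2:8])[O-:1].C1COC([C:7]#[N:9])O1>>C1COC([C:7]2=[N:9][CH2:8][N:6](C3CC3)[O:1]2)O1`. The step drawn here, read from left to right, is a 1,3-dipolar cycloaddition of a nitrone to a nitrile.

C8-N9 and O1-C7 are the two bonds that have to be made. Neither is there in the drawn reactants: C8 and N9 lie in separate molecules, and so do O1 and C7. Nothing is drawn as breaking outright. C8-N6 drops to a single bond. N9-C7 is a triple bond in the nitrile and a double bond in the product.

Now the partners. The nitrone `[CH2:8]=[N+:6]([O-:1])C1CC1` has the chain O1, N6, C8 as its reacting end. O1 bears the formal negative charge and N6 the formal positive charge, and N6 is double-bonded to C8. C8 is a terminal methylene carbon: two hydrogens, no other substituent. N6 also bears a cyclopropyl group, attached through one carbon of that three-membered ring.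

The nitrile `[N:9]#[C:7]C1OCCO1` is a cyano group, C7 triple-bonded to N9, on a dioxolane, a saturated five-membered ring of two oxygens and three carbons. The ring carbon attached to C7 is the one between the two ring oxygens, and it has one hydrogen. N9 is the terminal atom, bonded to C7 alone.

New in the product `C1COC([C:7]2=[N:9][CH2:8][N:6](C3CC3)[O:1]2)O1` is a five-membered ring of O1, N6, C8, N9 and C7, and the formal charges are gone. C8 is a methylene between N6 and N9, N6 keeps its cyclopropyl group, and C7 bears O1, N9 and the dioxolane.

Gas phase, electronic energies, barriers from the separated molecules; the geometries come from B3LYP-D3(BJ)/def2-SVP. Between B3LYP-D3(BJ)/def2-SVP and B3LYP-D3(BJ)/def2-TZVP this step's barrier moves by +5.4 kcal/mol: from 6.1 kcal/mol to 11.5 kcal/mol. Eight of ten of the 36 steps of its class computed alike show a move between +4.1 kcal/mol and +5.8 kcal/mol, with a median of +4.7 kcal/mol: this step lies inside that span. What to allow for on a next step of this class computed alike: 1.1 kcal/mol around the barrier at B3LYP-D3(BJ)/def2-SVP with the class's median added, as in eight of ten or more of these steps. On this step itself 6.1 kcal/mol with the median added gives 10.8 kcal/mol, 0.7 kcal/mol from the 11.5 kcal/mol at B3LYP-D3(BJ)/def2-TZVP: within that allowance; without the median added the miss is 5.4 kcal/mol; this step is itself among the 36 steps counted.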